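`Clc1cccc([S@@:4](=[O:6])[S:7][CH:2]2CCCC2)c1`

Which groups sit on the reacting atoms? S4 bears an aryl ring with a chlorine atom meta to it, a double bond to O6 and a single bond to S7, and it is drawn as a stereocentre. S7 has two neighbours, S4 and C2. C2 is a carbon of a cyclopentyl ring: two methylene carbons of that ring flank it, and its one hydrogen is H2. No atom carries a formal charge. The reaction as drawn is `Clc1cccc([S@@:4](=[O:6])[S:7][CH:2]2CCCC2)c1>>Clc1cccc([S:4][OH:6])c1.C1CC[C:2](=[S:7])C1`.

The step drawn here, read from left to right, is a syn elimination of a thiosulfinate over five centres, giving a thiocarbonyl compound and a sulfenic acid.

Which atoms take part? Read along the reactant from O6, the chain runs through S4, S7 and C2 to H2, with O6 and H2 at its two ends. At the saddle point these reacting atoms form a ring of five atoms.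

Which bonds change? The H2-O6 bond forms between the two ends of that chain, and the H2-C2 bond breaks. The S7-S4 bond breaks as well, which parts the molecule in two. C2-S7 rises to a double bond. S4-O6 drops to a single bond.

What is new in the products? S4 now bears a hydroxyl group, made of O6 and the former H2, in the sulfenic acid `OSc1cccc(Cl)c1`. C2 now carries a doubly bonded S7 in the thiocarbonyl compound `S=C1CCCC1`.

In the steps of this class one molecule passes through the saddle point; either barrier is a height above the reactant at its lowest located minimum; energies, harmonic frequencies and geometries are from B3LYP-D3(BJ)/def2-SVP, the gas ideal, 1 atm, 298.15 K. To reach a free energy of activation the electronic barrier is corrected for zero-point energy, for thermal enthalpy and, through minus the temperature times its change, for entropy. The electronic barrier of this step, 16.4 kcal/mol, becomes 13.0 kcal/mol in free energy: the correction amounts to -3.4 kcal/mol. Counted over 96 of the class's steps, the correction has a median of -3.2 kcal/mol; the middle four fifths reach from -4.1 kcal/mol to -2.8 kcal/mol; the step told here lies inside that range. With only the electronic barrier of a further step in hand: take off 3.2 kcal/mol, keep 0.9 kcal/mol as margin; at least four of five counted steps lay inside. Tried on this step: 16.4 kcal/mol with 3.2 kcal/mol taken off comes to 13.2 kcal/mol; the calculation gives 13.0 kcal/mol: 0.2 kcal/mol off, inside the margin. The def2-SVP basis is too small for the bonds of oxidised sulfur. On the same geometries the more reliable ωB97M-V/def2-TZVP gives this step an electronic barrier of 29.4 kcal/mol.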